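`C[C@@H:9]1[CH:2]=[C:8](c2ccccc2)[O:3]1>>C/[CH:9]=[CH:2]/[C:8](c1ccccc1)=[O:3]`

`C[Si](C)(C)C[C:8]1=[CH:2][C@H:9](C)[O:3]1>>C[Si](C)(C)C[C:8](/[CH:2]=[CH:9]/C)=[O:3]`

The two reactions shown share their class: either one, taken from left to right as drawn, is a four-electron ring opening of a 2H-oxete.

In both the phenyl member and the (trimethylsilyl)methyl member, the left-hand side holds the same four-membered ring of O3, C8, C2 and C9, with a double bond between C8 and C2, and with a methyl group and a hydrogen on C9. On the right-hand side of each stands an open-chain ketone, and the four-membered ring is gone. The bond changes are the same in both members. The O3-C9 bond breaks, which opens the ring. O3-C8 rises to a double bond, the carbonyl of the ketone. C2-C9 rises to a double bond, and this places the methyl group on an alkene carbon at the end of the chain. C8-C2 drops to a single bond.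

The one group that is changed is the group on C8. In the phenyl member, C8 carries a phenyl ring, joined through one of its ring carbons. In the (trimethylsilyl)methyl member, C8 carries a methylene carbon that bears the trimethylsilyl group, so the silicon stands one atom away from C8. On both sides of each reaction, this group sits directly on C8, an atom whose bonds change, and C8 is bonded to O3 and C2 on both sides.

What is compared throughout is the reaction energy at B3LYP-D3(BJ)/def2-SVP in the gas phase; which member has the lower, that is the more negative, reaction energy is said only for differences above 1.0 kcal/mol; the same structures, optimised at B3LYP-D3(BJ)/def2-SVP, are used for both kinds of energy, and the harmonic frequencies come from that level; both reaction energies are defined alike: the difference between the reactant and the product, each at its lowest located minimum, with the left-hand side subtracted; the zero-point-corrected energy of a molecule is its electronic energy together with what its harmonic vibrations hold at absolute zero.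

The phenyl member has a reaction energy of -26.4 kcal/mol in electronic energy, the (trimethylsilyl)methyl member one of -28.2 kcal/mol; the two differ by 1.8 kcal/mol, with the (trimethylsilyl)methyl member the lower.

For the reaction energy in the zero-point-corrected energy the calculation returns -26.8 kcal/mol for the phenyl member and -28.6 kcal/mol for the (trimethylsilyl)methyl member; the two differ by 1.8 kcal/mol, with the (trimethylsilyl)methyl member the lower.

Run the (trimethylsilyl)methyl member's reaction forwards and the phenyl member's backwards, on paper: the energy of that exchange is the (trimethylsilyl)methyl member's reaction energy less the phenyl member's.

The phenyl member's reaction energy shifts by -0.4 kcal/mol between electronic energy and the zero-point-corrected energy; the (trimethylsilyl)methyl member's shifts by -0.4 kcal/mol: the difference stays at -1.8 kcal/mol, the same to the tenth.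

Within the class (368 counted pairs from 264 reactions), 0.1 kcal/mol is the median size of a difference's change, 0.5 kcal/mol that of a reaction energy's shift; in eight pairs out of ten the change is 0.3 kcal/mol or less; for the 303 pairs that can be ranked in electronic energy, the ranking in the zero-point-corrected energy is the same in 298, reversed in none and too close to call in 5; that count includes this pair.

If the pair is a new one of this class, carry the difference in electronic energy over unchanged; eight times out of ten the difference in the zero-point-corrected energy lies within 0.3 kcal/mol of that; of the 303 ranked pairs the ranking survives in 298; single reaction energies are shifted at least twice as much, 0.5 kcal/mol against 0.1 kcal/mol in the median; the accuracy of the harmonic treatment is not what these counts test.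

The rule holds exactly here: the difference is the same to the tenth at both settings; and the (trimethylsilyl)methyl member keeps the lower reaction energy from electronic energy to the zero-point-corrected energy.

How often such an estimate holds was counted on some computed cases of the class; for further cases it may hold less often.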